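How far along its path does the saddle point of the step below lie, and where does that place the step among others of its class?

At the reactant end of the path, with every bond still as drawn, the reaction stands as `COC(=O)[C:7]1=[C:2](COC(C)=O)[N:1](C)[C:10](=[O:8])[C:4]1=[O:6]>>COC(=O)[C:7](/[C:2](COC(C)=O)=[N:1]/C)=[C:4]=[O:6].[C-:10]#[O+:8]`. As drawn, from left to right, this step is a loss of carbon monoxide from a pyrrole-2,3-dione to an imidoylketene.

The reactant is a five-membered ring of one nitrogen and four carbons. Going round from the nitrogen, the ring atoms are N1, C2, C7, C4 and C10, and C10 closes back onto N1. C2 and C7 share the one carbon-carbon double bond of the ring. C4 and C10 are neighbouring carbonyl carbons: C4 carries O6 and C10 carries O8. C10 is also the amide carbonyl carbon, bonded to N1, and C4 is a ketone carbonyl carbon, bonded to C7.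

Three groups stand on the ring. N1 bears a methyl group. C2 bears an acetoxymethyl group, a methylene joined through oxygen to an acetyl group. C7 bears a methyl ester group, with its carbonyl carbon bonded directly to C7. C4 and C10 bear their oxygens and nothing else.

Two bonds break in this step, N1-C10 and C10-C4. Both belong to C10, the carbon that links N1 to C4 in the ring. With them gone, C10 keeps O8 alone, and the pair leaves as carbon monoxide, drawn with a triple bond between C10 and O8. The ring is opened, and no new bond joins atoms that were apart in the reactant.

The other changes lie along the chain N1, C2, C7, C4, O6 that remains. N1-C2 rises to a double bond. N1 is then the nitrogen of an imine and still carries its methyl group. C7-C2 drops to a single bond. C4-C7 rises to a double bond, and C4 then stands between C7 and O6 as the middle carbon of the ketene. C4-O6 is drawn as a double bond on both sides.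

The groups stay where they were. In the open-chain product C2 holds the acetoxymethyl group and C7 holds the methyl ester group, and no bond of either group stands among those that change. The two products are the ketene `C/N=C(\COC(C)=O)C(=C=O)C(=O)OC` and carbon monoxide `[C-]#[O+]`.

Energies are electronic, at B3LYP-D3(BJ)/def2-SVP in the gas phase, counted from the minimum at the reactant end of the path; how far a bond has come means the share made of its change in Wiberg bond order between the path's two ends. 44.8 kcal/mol up to the saddle point, +34.7 kcal/mol from end to end of the path. The saddle point in numbers: N1-C10 2.12 Å (bond order 0.29) and C10-C4 2.29 Å (bond order 0.23). The 128 steps of its class, computed alike, have a median of 74% for how far the two breaking bonds have come at the saddle point, and eight of ten lie between 72% and 77%; here it is 74% on the mean: this step lies inside that span. Halved at the median of their reaction energies, +37.8 kcal/mol, these steps show a median of 73% at the saddle points of the less uphill half and of 75% in the other half: in this class the bonds have come less far at the saddle points of the less uphill steps; this step is of the less uphill half. Three classes, computed alike and ordered by their median reaction energies, each with that median and, behind it, the median of how far the bonds have come at its saddle points: a 1,3-dipolar cycloaddition of a nitrile oxide to an alkene, 1,474 steps: -34.6 kcal/mol, 26%; a six-electron ring closure of a dienylketene to a cyclohexa-2,4-dienone, 118 steps: -28.6 kcal/mol, 27%; this step's class, 128 steps: +37.8 kcal/mol, 74%. A next step of this step's class has 3 points to allow for around the class's median: eight of ten or more of its steps keep within that; less far the less uphill that next step is. With the geometries unchanged, a better level, ωB97M-V/def2-TZVP, gives this step a reaction energy of +25.8 kcal/mol. At ωB97M-V/def2-TZVP the median reaction energy for this step's class would be about +29 kcal/mol in place of +37.8 kcal/mol. At ωB97M-V/def2-TZVP the median reaction energy for the 1,3-dipolar cycloaddition of a nitrile oxide to an alkene would be about -45 kcal/mol in place of -34.6 kcal/mol.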